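`COC(=O)C[C:7]1=[CH:2][CH2:9]O[CH2:1]1`

We need to form H9-H1, and we need to break H9-C9 and C1-H1. Let us read the ring in `COC(=O)C[C:7]1=[CH:2][CH2:9]O[CH2:1]1`. It is five-membered, and C9 and C1 are the two ring carbons joined to the oxygen, so the two hydrogens leave from either side of that oxygen. Inside the ring, C9-C2 and C7-C1 each gain double-bond character, and C2-C7 drops to a single bond. C7 carries the side chain with the ester group, and that chain comes through untouched. On the right we have `COC(=O)Cc1ccoc1` and `[H][H]`.

As drawn, from left to right, this step is a loss of dihydrogen from a five-membered ring (a 1,4-elimination across the ring).

The saddle point of this step and the minima on both sides were optimised at B3LYP-D3(BJ)/def2-SVP, and every other level on our board is a single point on those geometries. How high is the barrier at the level of the geometries? What does each change of level do to that number, for this one saddle point? And what separates the two sides of the equation?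

One thing goes on the board ahead of any energy: what follows is electronic energy at B3LYP-D3(BJ)/def2-SVP in the gas phase wherever nothing else is named, with each barrier counted from the reactant at its lowest located minimum.

We take the shifts ahead of the barriers themselves. Two of the other levels keep the functional of the geometry's level and differ in basis set. For the first of these, in electronic energy in the gas phase, the change from B3LYP-D3(BJ)/def2-SVP to B3LYP-D3(BJ)/6-31G(d)//B3LYP-D3(BJ)/def2-SVP raises the barrier, counted from the reactant at its lowest located minimum, by 3.3 kcal/mol. For the second, in electronic energy in the gas phase, the change from B3LYP-D3(BJ)/def2-SVP to B3LYP-D3(BJ)/def2-TZVP//B3LYP-D3(BJ)/def2-SVP raises the barrier, counted from the reactant at its lowest located minimum, by 1.3 kcal/mol. The two levels with other functionals, each with its own basis set, go underneath. Here we begin with the one that shares its basis set with the entry above: in electronic energy in the gas phase, the change from B3LYP-D3(BJ)/def2-SVP to ωB97M-V/def2-TZVP//B3LYP-D3(BJ)/def2-SVP raises the barrier, counted from the reactant at its lowest located minimum, by 2.6 kcal/mol. For the last of the four, in electronic energy in the gas phase, the change from B3LYP-D3(BJ)/def2-SVP to ωB97X-D/6-311+G(d,p)//B3LYP-D3(BJ)/def2-SVP raises the barrier, counted from the reactant at its lowest located minimum, by 4.1 kcal/mol.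

Now we write out the barriers themselves in the same order, with the geometry's own level at the head of the list: with the saddle point and the minima on both sides kept as optimised at B3LYP-D3(BJ)/def2-SVP, the barrier in electronic energy above the reactant at its lowest located minimum in the gas phase comes to 51.7 kcal/mol at B3LYP-D3(BJ)/def2-SVP, 54.9 kcal/mol at B3LYP-D3(BJ)/6-31G(d), 53.0 kcal/mol at B3LYP-D3(BJ)/def2-TZVP, 54.2 kcal/mol at ωB97M-V/def2-TZVP and 55.8 kcal/mol at ωB97X-D/6-311+G(d,p).

Now the two sides of the equation, taken as separate molecules, with the levels in the same order. The list opens with a reaction energy of 13.5 kcal/mol in electronic energy between the separate, relaxed molecules of the two sides at B3LYP-D3(BJ)/def2-SVP in the gas phase. Under it we write a reaction energy of 15.1 kcal/mol in electronic energy between the separate, relaxed molecules of the two sides at B3LYP-D3(BJ)/6-31G(d)//B3LYP-D3(BJ)/def2-SVP in the gas phase. Then comes a reaction energy of 13.0 kcal/mol in electronic energy between the separate, relaxed molecules of the two sides at B3LYP-D3(BJ)/def2-TZVP//B3LYP-D3(BJ)/def2-SVP in the gas phase. The next line holds a reaction energy of 14.7 kcal/mol in electronic energy between the separate, relaxed molecules of the two sides at ωB97M-V/def2-TZVP//B3LYP-D3(BJ)/def2-SVP in the gas phase. The list closes with a reaction energy of 16.5 kcal/mol in electronic energy between the separate, relaxed molecules of the two sides at ωB97X-D/6-311+G(d,p)//B3LYP-D3(BJ)/def2-SVP in the gas phase.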